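Student: What happens, bond by bond, when both hydrogens on one carbon of this amino ketone leave as a hydrogen molecule?

Tutor: Start with what the drawing shows. The reactant is `C=CC(=O)[CH2:4][NH2:2]`. C4 is a saturated carbon with four neighbours: the hydrogens H4a and H4b, the amino nitrogen N2, and the carbonyl carbon of a ketone whose other side carries a vinyl group. In the products, `C=CC(=O)[C-:4]=[NH2+:2]` and `[H][H]`, C4 has kept only the carbonyl carbon and N2. It is drawn with a negative formal charge and a double bond to N2, which is drawn with a positive formal charge. The whole change is `C=CC(=O)[CH2:4][NH2:2]>>C=CC(=O)[C-:4]=[NH2+:2].[H][H]`. C4-H4b breaks, C4-H4a breaks, and H4b-H4a forms. The three reacting atoms, C4, H4a and H4b, make up a ring of three atoms at the transition state.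

Before any numbers, here is what a forecaster who saw only the structures made of this. The forecaster reasoned that two bonds from carbon to hydrogen are given up for one bond between the hydrogens and some donation from nitrogen, so the step should cost a great deal of energy. It reasoned that the amino group and the carbonyl group would both steady the divalent carbon, so the barrier should stay under that of a plain alkane. The forecaster argued that the two hydrogens would have to swing toward each other while still attached to the same carbon, and it expected this to add to the barrier. Since the step was thought to run strongly against the energy, the forecaster expected a late transition state. It expected C4-H4b to stretch before H4b-H4a closes up. The forecaster pictured no intermediate and no separate transfer of a proton or hydride, so it expected a single stage.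

Now walk the path. Two conventions come in front of the numbers. On energies, unless something else is named, an energy here is an electronic energy at B3LYP-D3(BJ)/def2-SVP in the gas phase, and a barrier is counted from the minimum at the reactant end of the path. On bonding, the bond orders are of Wiberg's kind, in the IAO basis and the charges are IAO charges.

Look at the start of the bond changes and ask where H4a and H4b stand relative to C4 and to each other: at 1% of the stretch of the path in which the bonds change the electronic energy at B3LYP-D3(BJ)/def2-SVP in the gas phase is 30.3 kcal/mol above the minimum at the reactant end of the path, with H4b-H4a at 1.37 Å (bond order 0.03), C4-H4b at 1.11 Å (0.89), C4-H4a at 1.19 Å (0.84).

Next, ask for the height of the top. For the climb along this path the calculation finds a barrier of 73.1 kcal/mol in electronic energy above the minimum at the reactant end of the path at B3LYP-D3(BJ)/def2-SVP in the gas phase. Single-point energies on the same geometries yield a barrier of 77.9 kcal/mol in electronic energy above the minimum at the reactant end of the path at ωB97M-V/def2-TZVP//B3LYP-D3(BJ)/def2-SVP in the gas phase. As for the height, the blind forecast of 78.0 kcal/mol for the barrier in electronic energy above the minimum at the reactant end of the path at B3LYP-D3(BJ)/def2-SVP in the gas phase was 4.9 kcal/mol too high.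

Where on the path does that top sit? The transition state lies at 49% of the stretch of the path in which the bonds change. Regarding its position, the blind forecast that the transition state would be late holds: judged by how far the bond changes have come, the transition state is late.

Do the bonds change one by one? The forecast that C4-H4b would change before H4b-H4a along the path stays open: the calculation does not settle it.

Then the number of stages. The forecast that the path would run in one stage holds: the path runs in one stage.

Finally go to the product end and look once again at the distance between the two hydrogens and at their distances from C4: at 99% of the stretch of the path in which the bonds change the electronic energy at B3LYP-D3(BJ)/def2-SVP in the gas phase is 66.0 kcal/mol above the minimum at the reactant end of the path, with H4b-H4a at 0.76 Å (bond order 0.93), C4-H4b at 2.02 Å (0.06), C4-H4a at 2.45 Å (0.04).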